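Start with the bonds that have to be made and broken, and read them off the drawing: `CC[C:4][N:5](C)C.CC[SiH3:2]>>CC[C@H:4]([N:5](C)C)[SiH2:2]CC`. Two bonds form, C4-Si2 and C4-H2, and one breaks, Si2-H2. As drawn, from left to right, this step is an insertion of a singlet carbene into the Si-H bond of a hydrosilane.

Who is who? Partner A is `CC[C:4][N:5](C)C`, which bears C4 and N5, and partner B is `CC[SiH3:2]`, which bears Si2 and H2. Now look at what sits on the reacting atoms. C4 carries an ethyl group and N5, and N5 carries two methyl groups. Si2 carries an ethyl group and three hydrogens, H2 among them. In the product, C4 holds four different neighbours: the ethyl group, N5, Si2 and the former H2.

You should have some questions by now. Does Si2 arrive on C4 at the same moment as H2? Which partner gives up charge? What does it cost to bend each partner into shape?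

Go to the transition state. How long are the three bonds there? The optimised structure has 2.07 Å for C4-Si2 and 1.91 Å for C4-H2 and 1.60 Å for Si2-H2 at the transition state. Compare the ends of the path, with a C4-Si2 distance of 1.93 Å at the product end of the path and a C4-H2 distance of 1.12 Å, and with an Si2-H2 distance of 1.49 Å at the reactant end of the path.

What moves at the saddle point? You find a single imaginary frequency of 299i cm-1, and C4-H2 makes up 77% of the stretching of the three forming and breaking bonds in the imaginary mode.

To follow each bond along the path, you need a yardstick: by bond order is meant the Wiberg bond order in the IAO basis, by charge the IAO charge, at B3LYP-D3(BJ)/def2-SVP. How far has each bond come? C4-Si2 has covered 61% of the way to its product bond order at the transition state, while C4-H2 has covered 25% of the way to its product bond order. Si2-H2 has covered 34% of the way to its product bond order. And the sequence? Along the path C4-H2 lags behind C4-Si2. Along the path Si2-H2 and C4-H2 change together. Does anything sit between the two ends of the step? The path has a single stage. Where does the saddle point lie? On average the three forming and breaking bonds stand at 40% of their change in bond order at the transition state, and the saddle point is early.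

Now the electrons. Which way does charge go? Partner A has given up 0.14 e of charge at the transition state, and partner B has taken up 0.14 e of charge at the transition state.

Energies come next, and you need their convention: the level is ωB97M-V/def2-TZVP//B3LYP-D3(BJ)/def2-SVP in the gas phase, the energies are given in electronic energy and a barrier is counted from the complex of the two partners, unless something else is named. What does the bending cost? The electronic distortion energy of partner A at B3LYP-D3(BJ)/def2-SVP in the gas phase, 5.0 kcal/mol, is smaller than that of partner B, 18.2 kcal/mol. Against that cost stands an electronic interaction energy of -22.0 kcal/mol between the two distorted partners at the transition state at B3LYP-D3(BJ)/def2-SVP in the gas phase.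

How high is the climb, then? The calculation gives an 8.7 kcal/mol barrier above the complex of the two partners, in electronic energy at ωB97M-V/def2-TZVP//B3LYP-D3(BJ)/def2-SVP in the gas phase. And where does the step end? The path closes with a reaction energy of -47.7 kcal/mol between the minima at the two ends of the path, in electronic energy at ωB97M-V/def2-TZVP//B3LYP-D3(BJ)/def2-SVP in the gas phase.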